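By what path do the carbodiimide `CN=C=NC1CCCC1` and the carboxylic acid `CC(=O)O` combine to give `CN/C(=N/C1CCCC1)OC(C)=O`? The step, with its reacting atoms labelled, is `C[N:8]=[C:9]=NC1CCCC1.C[C:4](=[O:7])[OH:5]>>C[NH:8]/[C:9](=N/C1CCCC1)[O:7][C:4](C)=[O:5]`.

C9 stands between two nitrogen atoms: N8 carries a methyl group, and the other nitrogen carries a cyclopentyl ring. In the acid, C4 carries a methyl group, the double-bonded oxygen O7 and the hydroxyl oxygen O5, and O5 holds H5. As drawn, N8-H5 and C9-O7 form, and O5-H5 breaks. In the same step, N8-C9 drops to a single bond, O7-C4 drops to a single bond, and C4-O5 rises to a double bond. As drawn, from left to right, this step is an addition of a carboxylic acid to a carbodiimide over a ring of six, giving the O-acylisourea.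

The forecaster pictured H5 passing to N8 while O7 attacks C9. The forecaster thought that the two flanking nitrogens would make C9 a strong electrophile. The forecaster reasoned that the methyl group would help make N8 a good proton acceptor. From these structures one would expect the whole change to run in one stage. The forecaster argued that moving H5 within a complex of the two partners would be easy. It reasoned that bringing O7 close to C9 would require bending the carbodiimide. O5-H5 should therefore change ahead of C9-O7. The forecaster judged that the transition state would sit in the middle of the path because the bond at carbon would be partly formed there. It reasoned that the neutral course of the addition would keep the barrier from being high, and that the bending would keep it from being tiny.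

Unless something else is named, an energy here is an electronic energy at B3LYP-D3(BJ)/def2-SVP in the gas phase, and a barrier is counted from the complex of the two partners. The charges are IAO charges and the bond orders are of Wiberg's kind, in the IAO basis.

Start with the atoms H5, O5 and N8, along with the pair C9 and O7: at 25% of the stretch of the path in which the bonds change the electronic energy at B3LYP-D3(BJ)/def2-SVP in the gas phase is 11.4 kcal/mol above the complex of the two partners, with N8-H5 at 1.45 Å (bond order 0.28), C9-O7 at 2.22 Å (0.10), O5-H5 at 1.06 Å (0.58).

Where does the transition state lie? The transition state comes at 37% of the stretch of the path in which the bonds change. The blind forecast that the transition state would be central holds: judged by how far the bond changes have come at the transition state, 51% on average (under 40% early, over 60% late), the transition state is central; the per cent of the stretch says where it lies on the way, which is another measure.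

The height of the transition state comes out as a 17.3 kcal/mol barrier in electronic energy above the complex of the two partners at ωB97M-V/def2-TZVP//B3LYP-D3(BJ)/def2-SVP in the gas phase. The calculation also gives a 15.2 kcal/mol barrier in electronic energy above the complex of the two partners at B3LYP-D3(BJ)/def2-SVP in the gas phase. The blind forecast of 14.0 kcal/mol for the barrier in electronic energy above the complex of the two partners at B3LYP-D3(BJ)/def2-SVP in the gas phase came out 1.2 kcal/mol too low, which counts as a hit.

In what sequence do the bonds change? Along the path O5-H5 and N8-H5 change together, and along the path N8-H5 changes before C9-O7. O5-H5 reaches half of its change at 32% of the stretch of the path in which the bonds change, while C9-O7 reaches half of its change at 58% of that stretch. Concerning the pair O5-H5 and C9-O7, the blind forecast that O5-H5 would change before C9-O7 along the path holds: along the path C9-O7 lags behind O5-H5. The forecast that the path would run in one stage holds: the path runs in one stage.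

Now turn to C9-O7 and O5-H5 once more: at 74% of the stretch of the path in which the bonds change the electronic energy at B3LYP-D3(BJ)/def2-SVP in the gas phase is 8.5 kcal/mol above the complex of the two partners, with N8-H5 at 1.03 Å (bond order 0.77), C9-O7 at 1.67 Å (0.64), O5-H5 at 1.65 Å (0.11). At 74% of that stretch the path is not yet at its end: the energy there lies 11.9 kcal/mol above the minimum at the product end of the path. The calculation gives a reaction energy in electronic energy between the minima at the two ends of the path at B3LYP-D3(BJ)/def2-SVP in the gas phase that comes to -3.4 kcal/mol.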